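`C=C/[CH:5]=[N+:7](/C)[CH2-:4].N#CC[CH:9]=[CH2:6]>>C=C[C@@H:5]1[N:7](C)[CH2:4][CH2:6][C@@H:9]1CC#N`

`C=C/[CH:5]=[N+:7](/C)[CH2-:4].FC(F)(F)[CH:9]=[CH2:6]>>C=C[C@@H:5]1[N:7](C)[CH2:4][CH2:6][C@@H:9]1C(F)(F)F`

The two reactions shown share their class: either one, taken from left to right as drawn, is a 1,3-dipolar cycloaddition of an azomethine ylide to an alkene.

Same in both members: the ylide on the left-hand side, a chain of C4, N7 and C5, with a formal positive charge on N7, a formal negative charge on C4, N7 doubly bonded to C5, a methyl group on N7 and a vinyl group on C5. Beside it stands a terminal alkene, with C6 as the methylene end, doubly bonded to C9. The one group that changes sits on C9: a cyanomethyl group in the cyanomethyl member, a trifluoromethyl group in the trifluoromethyl member. The right-hand side of each is one molecule, a five-membered ring of N7, C4, C6, C9 and C5. Two bonds form, C5-C9 and C4-C6, and they close that ring. No drawn bond breaks. C9-C6 drops to a single bond, the carbon-nitrogen double bond is drawn single as well, and the formal charges on N7 and C4 are gone. C5 and C9 are drawn as stereocentres. Position of the group, on both sides: directly on C9, an atom whose bonds change. On the left C9 is an alkene carbon; on the right it is a ring carbon with neighbours C5 and C6.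

What is compared throughout is the electronic reaction energy in the gas phase; structures are not part of the comparison: reactants and products are those optimised at B3LYP-D3(BJ)/def2-SVP for both levels; both reaction energies are defined alike: the difference between the separate, relaxed molecules of the two sides, with the left-hand side subtracted; lower means further towards the negative; at 1.0 kcal/mol or less apart, two reaction energies are too close to call.

At M06-2X/def2-TZVP the cyanomethyl member shows a reaction energy of -64.5 kcal/mol, the trifluoromethyl member one of -65.6 kcal/mol: a difference of 1.1 kcal/mol, and the trifluoromethyl member lies lower.

At ωB97M-V/def2-TZVP, -69.6 kcal/mol is computed as the reaction energy of the cyanomethyl member, -70.5 kcal/mol as that of the trifluoromethyl member, 0.9 kcal/mol from each other: no lower member is named.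

The difference, the trifluoromethyl member's reaction energy less the cyanomethyl member's, is what a formal exchange would cost or give: the trifluoromethyl member's reaction forwards together with the cyanomethyl member's backwards.

On going from M06-2X/def2-TZVP to ωB97M-V/def2-TZVP the reaction energy of the cyanomethyl member shifts by -5.1 kcal/mol, the one of the trifluoromethyl member by -4.9 kcal/mol; the difference reads -1.1 kcal/mol at M06-2X/def2-TZVP and -0.9 kcal/mol at ωB97M-V/def2-TZVP and so changes by 0.2 kcal/mol.

From 354 reactions of this class 381 pairs were formed and counted: 0.3 kcal/mol is the median size of a difference's change, 4.5 kcal/mol that of a reaction energy's shift; in eight pairs out of ten the change is 0.7 kcal/mol or less; a lower member is named at M06-2X/def2-TZVP in 293 pairs; at ωB97M-V/def2-TZVP that member stays lower in 272, gives way in none, and the call is too close in 21; that count includes this pair.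

Looking ahead to the next pair of this class, the difference at M06-2X/def2-TZVP serves as the estimate at ωB97M-V/def2-TZVP, to within 0.7 kcal/mol eight times out of ten; the lower member stays the lower in 272 of 293 pairs that can be ranked; single reaction energies are shifted at least twice as much, 4.5 kcal/mol against 0.3 kcal/mol in the median; the 0.7 kcal/mol reflects how the differences scatter, not how accurate either level is.

This pair's own difference changes by 0.2 kcal/mol between the two settings, within the rule's 0.7 kcal/mol; the ranking that can be given at M06-2X/def2-TZVP, with the trifluoromethyl member lower, is too close to call at ωB97M-V/def2-TZVP.

How often such an estimate holds was counted on some computed cases of the class; for further cases it may hold less often.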